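Two drawn molecules meet in this step, and each reacting atom can be placed by what it carries. The ring of `Cl[c:9]1nc[cH:7][n:4][n:1]1` has six atoms, three of them nitrogen. C9 carries the chlorine and is bonded to N1 and to the unlabelled ring nitrogen. C7 carries a hydrogen and is bonded to N4, and N1 and N4 are bonded to each other. The partner is `C1COC(C[C:8]#[CH:5])O1`, an alkyne. C5 carries a hydrogen, and C8 carries a methylene group. That methylene group ends in a ring of five atoms, two of them oxygen.

As drawn, the reaction is `Cl[c:9]1nc[cH:7][n:4][n:1]1.C1COC(C[C:8]#[CH:5])O1>>Cl[c:9]1nc[cH:7][c:8](CC2OCCO2)[cH:5]1.[N:4]#[N:1]`. Two bonds form, C9-C5 and C7-C8, and two break, C9-N1 and N4-C7. N1 and N4 leave as `N#N`. In the new ring, C5 and C8 stand as neighbours, with the chlorine on C9 and the side chain on C8.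

As drawn, from left to right, this step is a Diels-Alder reaction of a triazine or pyridazine with an alkyne in which dinitrogen leaves in the same kinetic step. From the saddle point the path followed at this level leads down to the aromatic ring and dinitrogen and passes the bicyclic adduct's geometry without stopping at a minimum.

Two matters stay open in the drawing: where on the path the saddle point stands, and how the four bonds pass through their changes relative to each other. Throughout, the level is B3LYP-D3(BJ)/def2-SVP in the gas phase, the energies are given in electronic energy and a barrier is counted from the complex of the two partners, unless something else is named. Likewise, by bond order is meant the Wiberg bond order in the IAO basis, by charge the IAO charge.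

Where does the transition state lie? The transition state is reached at 17% of the stretch of the path in which the bonds change. The path runs in two stages through a single transition state, with no minimum between them. The saddle point carries a 25.7 kcal/mol barrier above the complex of the two partners, in electronic energy at B3LYP-D3(BJ)/def2-SVP in the gas phase. Beside it stands a 27.7 kcal/mol barrier above the complex of the two partners, in electronic energy at ωB97M-V/def2-TZVP//B3LYP-D3(BJ)/def2-SVP in the gas phase.

How far have the forming and breaking bonds come at that saddle point? Early or late is judged here by the bond orders: on average the four forming and breaking bonds have come 20% of their way at the transition state (early under 40%, late over 60%), which makes it early; the place on the way, in per cent of the stretch, is a second measure. And how do the members of each pair stand against each other there? At the transition state, C9-C5 and C7-C8 are about equally far along, and C9-N1 and N4-C7 are about equally far along at the transition state.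

The atoms to read next are C9 and C7, each of which holds one forming and one breaking bond. The point at 24% of the stretch of the path in which the bonds change has an electronic energy at B3LYP-D3(BJ)/def2-SVP in the gas phase of 22.3 kcal/mol above the complex of the two partners, with 1.99 Å for C9-C5 (bond order 0.56), 2.05 Å for C7-C8 (0.52), 1.41 Å for C9-N1 (1.10), 1.41 Å for N4-C7 (1.16).

Do the four bonds change together or one after the other? Along the path C9-C5 and C7-C8 change together, and along the path C9-N1 and N4-C7 change together. How do the two pairs stand against each other? Along the path C9-C5 changes before C9-N1, and along the path N4-C7 lags behind C7-C8. At what place in the stretch does each bond pass the midpoint of its change? C9-C5 reaches half of its change at 29% of the stretch of the path in which the bonds change, and C7-C8 reaches half of its change at 31% of that stretch. For the breaking pair, C9-N1 reaches half of its change at 64% of that stretch, and N4-C7 reaches half of its change at 66% of that stretch.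

C9-N1 and N4-C7 are the bonds to read at the next point. The point at 100% of the stretch of the path in which the bonds change has an electronic energy at B3LYP-D3(BJ)/def2-SVP in the gas phase of 67.1 kcal/mol below the complex of the two partners, with 1.42 Å for C9-C5 (bond order 1.31), 1.41 Å for C7-C8 (1.32), 2.33 Å for C9-N1 (0.07), 2.33 Å for N4-C7 (0.08).

The point at 100% of that stretch is not the path's end: its energy stands 30.7 kcal/mol above the minimum at the product end of the path. The step comes out with a -97.8 kcal/mol reaction energy between the minima at the two ends of the path, in electronic energy at B3LYP-D3(BJ)/def2-SVP in the gas phase.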